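Colleagues, how high is the price of opening this ring, and where on the path does the top sit? Let us put the step on the board: `c1ccc([C@H:8]2[N:7]=[CH:9][CH2:4]2)nc1>>c1ccc(/[CH:8]=[N:7]/[CH:9]=[CH2:4])nc1`.

As drawn, from left to right, this step is a four-electron ring opening of a 1-azetine.

Now we read the drawing. The reactant holds a four-membered ring. Going round it, we meet C8, N7, C9 and C4. C8 carries a hydrogen and the pyridine ring, attached through the carbon next to the pyridine nitrogen. C4 is a methylene, and N7 and C9 share the drawn double bond. In the product the chain runs C4, C9, N7, C8, and the pyridine ring still sits on C8. One bond breaks, C4-C8, and none forms. C4-C9 rises to a double bond, N7-C8 rises to a double bond, and C9-N7 drops to a single bond.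

That leaves us three questions. How long is C4-C8 at the saddle point? How far have the other bonds moved by then? And do the two ends of the breaking bond change in charge on the way?

We begin with the ring bond, where the optimised reactant has C4-C8 measuring 1.57 Å at the reactant end of the path. At the saddle point we find C4-C8 measuring 2.09 Å at the transition state. A word on conventions: charges are IAO charges and bond orders are Wiberg bond orders in the IAO basis, at B3LYP-D3(BJ)/def2-SVP. The breaking bond shows a C4-C8 bond order of 0.57 at the transition state. C4-C8 stands at 45% of its change in bond order.

What of the three bonds that change order? The saddle point has a C4-C9 bond order of 1.31, an N7-C8 bond order of 1.27 and a C9-N7 bond order of 1.62.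

Now the two ends of the breaking bond. We start from a charge of -0.28 e on C4 at the reactant end of the path and a charge of 0.01 e on C8. At the saddle point the calculation has a charge of -0.34 e on C4 at the transition state and a charge of 0.03 e on C8.

Where between the two ends of the path does this structure lie? The transition state is central, and the path runs in one stage.

Now the height. What follows is electronic energy with zero-point energy at ωB97M-V/def2-TZVP on geometries from B3LYP-D3(BJ)/def2-SVP in the gas phase wherever nothing else is named, with each barrier counted from the minimum at the reactant end of the path. The climb out of the ring comes to a barrier of 29.9 kcal/mol in electronic energy with zero-point energy above the minimum at the reactant end of the path at ωB97M-V/def2-TZVP//B3LYP-D3(BJ)/def2-SVP in the gas phase. Where does the step end? It ends at the open chain `C=C/N=C/c1ccccn1`, with a -7.1 kcal/mol reaction energy in electronic energy with zero-point energy between the minima at the two ends of the path at ωB97M-V/def2-TZVP//B3LYP-D3(BJ)/def2-SVP in the gas phase.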